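`C[C:6](Br)=[CH2:10].C[C:2](=[O:1])[O:7][OH:8]>>C[C@:6]1(Br)[CH2:10][O:8]1.C[C:2]([OH:1])=[O:7]`

`C[C:6](C)=[CH2:10].C[C:2](=[O:1])[O:7][OH:8]>>C[C:6]1(C)[CH2:10][O:8]1.C[C:2]([OH:1])=[O:7]`

One class holds both reactions shown: taken from left to right as drawn, either one is an epoxidation of an alkene by a peracid (the Prilezhaev reaction).

The bromo member and the methyl member share one peracid on the left-hand side and one acetic acid on the right-hand side. Beside the peracid stands an alkene, its double bond joining C6 to the methylene carbon C10. On the right-hand side this alkene has become an epoxide, a three-membered ring of C6, C10 and O8. Three bonds are new in both reactions: C10-O8, C6-O8 and H8-O1. Two are gone: O8-H8 and O8-O7. C10-C6 drops to a single bond, as does C2-O1, while O7-C2 rises to a double bond. The one group that is changed stands on C6: a bromine atom in the bromo member, a methyl group in the methyl member. On each side of each reaction, it sits directly on C6, an atom whose bonds change.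

Right-hand side less left-hand side, taken between the separate, relaxed molecules of the two sides: that is either member's reaction energy; the reaction energies compared are electronic ones, for the gas phase; lower means further towards the negative; at 1.0 kcal/mol or less apart, two reaction energies are too close to call; the four numbers rest on the structures optimised at B3LYP-D3(BJ)/def2-SVP. The reaction energies at M06-2X/def2-TZVP are -52.8 kcal/mol (the bromo member) and -54.2 kcal/mol (the methyl member): the methyl member is lower in reaction energy by 1.4 kcal/mol. Taken at ωB97M-V/def2-TZVP, the reaction energy is -49.9 kcal/mol in the bromo member's case and -51.0 kcal/mol in the methyl member's; the difference comes to 1.1 kcal/mol, and the lower value belongs to the methyl member. On paper, the methyl member's reaction forwards and the bromo member's backwards add up to an exchange, whose energy is the methyl member's reaction energy less the bromo member's. Between M06-2X/def2-TZVP and ωB97M-V/def2-TZVP the shifts in reaction energy are +2.9 kcal/mol for the bromo member, +3.2 kcal/mol for the methyl member; that takes the difference from -1.4 kcal/mol to -1.1 kcal/mol: a change of 0.3 kcal/mol. For this class the count runs over 756 pairs, which draw on 492 reactions: 0.2 kcal/mol is the median size of a difference's change, 3.1 kcal/mol that of a reaction energy's shift; in eight pairs out of ten the change is 0.4 kcal/mol or less; for the 420 pairs that can be ranked at M06-2X/def2-TZVP, the ranking at ωB97M-V/def2-TZVP is the same in 391, reversed in none and too close to call in 29; this pair was itself counted for the class. For one more pair from the class, the difference at ωB97M-V/def2-TZVP can be put equal to the one at M06-2X/def2-TZVP, a rule that is off by 0.4 kcal/mol or less eight times out of ten; of the 420 ranked pairs the ranking survives in 391; a difference changes by 0.2 kcal/mol in the median, a reaction energy on its own shifts by 3.1 kcal/mol: at least twice as much; the counts compare one setting with the other and give no verdict on either level. In this pair the difference changes by 0.3 kcal/mol, within the rule's 0.4 kcal/mol; the methyl member stays the lower member, at M06-2X/def2-TZVP and at ωB97M-V/def2-TZVP.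

How often such an estimate holds was counted on some computed cases of the class; for further cases it may hold less often.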